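Question: in the step drawn here, which atoms of the two molecules on the left become bonded, which bonds are gone, and what stands at the reacting atoms on each side?

On the left, `CC[C:4]#[N+:2][S-:3]` carries an ethyl group on C4, and `CC(C)(C)[C:8]#[CH:1]` carries a tert-butyl group on C8 and one hydrogen on C1. On the right stands `CC[c:4]1[n:2][s:3][cH:1][c:8]1C(C)(C)C`.

As drawn, from left to right, this step is a 1,3-dipolar cycloaddition of a nitrile sulfide to an alkyne.

The reacting part of the nitrile sulfide is the chain of C4, N2 and S3, with the triple bond C4-N2, a formal positive charge on N2 and a formal negative charge on S3. The alkyne has its triple bond between C8 and C1, at the end of the molecule. The product is a single molecule with a five-membered ring of C4, N2, S3, C1 and C8, and it carries no formal charge. Two bonds form: C4-C8 joins the carbon bearing the ethyl group to the carbon bearing the tert-butyl group, and S3-C1 joins the sulfur to the carbon bearing the hydrogen. Both triple bonds of the left side are gone on the product side, whose ring still joins C4 to N2 and C8 to C1.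

By reaction energy is meant the difference between the separate, relaxed molecules of the two sides; the energies are electronic, in the gas phase; the geometries come from B3LYP-D3(BJ)/def2-SVP and stay the same at both levels.

For this step the calculation gives a reaction energy of -75.3 kcal/mol at M06-2X/def2-TZVP and of -81.6 kcal/mol at ωB97M-V/def2-TZVP: the reaction energy shifts by -6.3 kcal/mol.

For this class (396 counted steps), the shift has a median of -6.8 kcal/mol, eight of ten from -7.8 kcal/mol to -5.9 kcal/mol; this step is among those counted and lies inside that span.

For a further step in this class, the reaction energy at ωB97M-V/def2-TZVP is estimated as the one at M06-2X/def2-TZVP less 6.8 kcal/mol, with a margin of 1.0 kcal/mol, that span's farthest reach from its median; the margin tells how well the one level can stand in for the other in this class, not how accurate either is.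

Applied to this step, the rule turns -75.3 kcal/mol into -82.1 kcal/mol (less 6.8 kcal/mol); the calculation at ωB97M-V/def2-TZVP has -81.6 kcal/mol, a gap of 0.5 kcal/mol, inside the margin.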